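What can be read off before any number? The step as drawn is `C/[CH:4]=[CH:7]/[CH:5]=[O:8].C/[CH:2]=[CH:1]/c1ccco1>>C[C@H:4]1[CH:7]=[CH:5][O:8][C@H:1](c2ccco2)[C@H:2]1C`. In the unsaturated aldehyde, C4 carries a methyl group, C7 stands next to it, and C5 is the carbonyl carbon, double-bonded to O8. In the other molecule, C2 carries a methyl group and C1 carries a furan ring. As drawn, from left to right, this step is a hetero-Diels-Alder reaction of a heterodiene with an alkene. Here C4-C2 forms and O8-C1 forms. C7-C5 rises to a double bond, C4-C7 drops to a single bond, C5-O8 drops to a single bond and C2-C1 drops to a single bond. The product holds a six-membered ring with O8 in it. The transition state that the calculation locates is endo, with methyl as the reference group.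

How high is the barrier to this change? Before that can be answered, three things have to be known: which kind of energy is meant, counted from where, and at which level? A number needs its terms stated: unless the sentence names something else, read every energy as electronic energy at ωB97M-V/def2-TZVP on geometries from B3LYP-D3(BJ)/def2-SVP in the gas phase and every barrier as measured from the separated molecules. The calculation finds a 24.5 kcal/mol barrier in electronic energy above the separated molecules at ωB97M-V/def2-TZVP//B3LYP-D3(BJ)/def2-SVP in the gas phase.

What does a bare electronic energy leave out? The vibrations, to begin with. Including zero-point energy, the saddle point stands at a 26.4 kcal/mol barrier in electronic energy with zero-point energy above the separated molecules at ωB97M-V/def2-TZVP//B3LYP-D3(BJ)/def2-SVP in the gas phase. Enthalpy is the next kind, and for it the step shows a 25.5 kcal/mol barrier in enthalpy above the separated molecules at ωB97M-V/def2-TZVP//B3LYP-D3(BJ)/def2-SVP in the gas phase.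

The free energy of activation is the free energy of the transition state minus that of the starting molecules, both taken in the same standard state and at the same temperature. For this step, that quantity comes out as a 39.8 kcal/mol barrier in free energy (harmonic, 1 atm) above the separated molecules at ωB97M-V/def2-TZVP//B3LYP-D3(BJ)/def2-SVP in the gas phase. How much hangs on the low modes? Treated after Grimme, they give a 40.4 kcal/mol barrier in free energy (low modes after Grimme, 1 atm) above the separated molecules at ωB97M-V/def2-TZVP//B3LYP-D3(BJ)/def2-SVP in the gas phase. And what of the standard state? The harmonic treatment gives a 37.9 kcal/mol barrier in free energy (harmonic, 1 M) above the separated molecules at ωB97M-V/def2-TZVP//B3LYP-D3(BJ)/def2-SVP in the gas phase. The treatment of the low modes after Grimme gives a 38.5 kcal/mol barrier in free energy (low modes after Grimme, 1 M) above the separated molecules at ωB97M-V/def2-TZVP//B3LYP-D3(BJ)/def2-SVP in the gas phase.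

So far one level has spoken. What do others say on the same geometries? The barrier in electronic energy above the separated molecules in the gas phase, always with the saddle point and the minima on both sides as optimised at B3LYP-D3(BJ)/def2-SVP, comes to 17.0 kcal/mol at B3LYP-D3(BJ)/def2-SVP, 15.4 kcal/mol at PBE0-D3(BJ)/def2-SVP, 23.1 kcal/mol at ωB97X-D/6-311+G(d,p), 25.1 kcal/mol at ωB97X-D/def2-TZVP and 24.5 kcal/mol at ωB97M-V/def2-TZVP. Set beside the geometry's own level, from B3LYP-D3(BJ)/def2-SVP to PBE0-D3(BJ)/def2-SVP//B3LYP-D3(BJ)/def2-SVP the barrier, counted from the separated molecules, falls by 1.6 kcal/mol; both barriers are in electronic energy in the gas phase. In the same comparison, from B3LYP-D3(BJ)/def2-SVP to ωB97X-D/6-311+G(d,p)//B3LYP-D3(BJ)/def2-SVP the barrier, counted from the separated molecules, rises by 6.1 kcal/mol; both barriers are in electronic energy in the gas phase. Likewise, from B3LYP-D3(BJ)/def2-SVP to ωB97X-D/def2-TZVP//B3LYP-D3(BJ)/def2-SVP the barrier, counted from the separated molecules, rises by 8.1 kcal/mol; both barriers are in electronic energy in the gas phase.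

Where does the step lead? The step shows a -14.8 kcal/mol reaction energy in electronic energy between the minima at the two ends of the path at B3LYP-D3(BJ)/def2-SVP in the gas phase. It also shows a -20.1 kcal/mol reaction energy in electronic energy between the minima at the two ends of the path at ωB97M-V/def2-TZVP//B3LYP-D3(BJ)/def2-SVP in the gas phase.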